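The forecaster thought first of a plain, neutral carbon-nitrogen double bond with no proton on it to help. The step as drawn is `F[C:6]([CH:4]=[CH2:7])=[CH2:1].C/[N:5]=[CH:9]/c1ccncc1>>C[N:5]1[CH2:7][CH:4]=[C:6](F)[CH2:1][C@H:9]1c1ccncc1`.

As drawn, from left to right, this step is a hetero-Diels-Alder reaction of a diene with a heterodienophile.

Partner A is `[CH2:7]=[CH:4][C:6](=[CH2:1])F`, which bears C1, C4, C6 and C7, and partner B is `C/[N:5]=[CH:9]/c1ccncc1`, which bears N5 and C9. Two bonds form, C1-C9 and C7-N5, and a ring of six atoms closes. Fluorine is on C6, the pyridine ring is on C9 and the methyl group is on N5. The product keeps one carbon-carbon double bond, between C4 and C6.

The forecaster reasoned that the pyridine ring on C9 should pull electron density off that carbon. It thought that fluorine on C6 should give lone-pair density to its neighbour C1. The forecaster concluded that C1 would be the more nucleophilic end of partner A. It judged that N5 would be a poorer acceptor with its lone pair still in place. The forecaster expected an uneven transition state, with C1-C9 considerably further along than C7-N5. The carbon-carbon contact should therefore be the shorter of the two at the saddle point, and the carbon-nitrogen contact should stay well stretched. With one bond well along and the other lagging, the forecaster judged the transition state to be central overall. It reasoned that an unactivated partner B would be slow to react, and it expected the barrier to show that.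

Anyone planning to make this ring would now put three questions to the calculation: how far apart the reacting ends stand at the top of the climb, how far the bonds have come by then, and what the climb costs.

Start with the geometry. The saddle point is endo, the reacting atoms form a ring of six there, and the structure has a single imaginary frequency of 500i cm-1. The optimised structure has C1-C9 at 2.46 Å at the transition state. The forecast of 2.15 Å for C1-C9 came out 0.31 Å too short. The second new bond stands with C7-N5 at 1.88 Å. The forecast of 2.40 Å for C7-N5 came out 0.52 Å too long. For scale, the finished ring has C1-C9 at 1.54 Å at the product end of the path and C7-N5 at 1.46 Å.

How far have the bonds come in electronic terms? The bond orders are of Wiberg's kind, in the IAO basis, at B3LYP-D3(BJ)/def2-SVP. The two new bonds start out with C1-C9 with a bond order of 0.26 at the transition state and C7-N5 with a bond order of 0.54. C1-C9 has covered 26% of the way to its product bond order. C7-N5 has covered 54% of the way to its product bond order. The two forming bonds have made 40% of their change in bond order on average. The blind forecast that the transition state would be central does not hold: the saddle point is early.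

At the transition state, C7-N5 is further along than C1-C9. The blind forecast that C1-C9 would lead, and so be the shorter contact, does not hold. Of the stretching of the two forming bonds in the imaginary mode, C7-N5 makes up 80%. Inside partner A the calculated framework has C6-C4 with a bond order of 1.35 at the transition state, C1-C6 with a bond order of 1.48 and C4-C7 with a bond order of 1.36. In partner B the old double bond stands as C9-N5 with a bond order of 1.49. Along the path the bonds change in one stage.

That leaves the cost of the step. Turning to energy, here the level is ωB97M-V/def2-TZVP//B3LYP-D3(BJ)/def2-SVP in the gas phase, energies are told in enthalpy and a barrier is measured from the separated molecules, save where something else is named. Looking at the frontier orbitals of the two molecules, the gap from the HOMO of partner A to the LUMO of partner B at B3LYP-D3(BJ)/def2-SVP, 4.8 eV, is smaller than the gap from the HOMO of partner B to the LUMO of partner A at B3LYP-D3(BJ)/def2-SVP, 5.7 eV. Bending both molecules into their saddle-point shapes has its price, and the electronic distortion energy of partner A at B3LYP-D3(BJ)/def2-SVP in the gas phase, 26.3 kcal/mol, is larger than that of partner B, 6.8 kcal/mol. Against that price stands an electronic interaction energy of -15.9 kcal/mol between the two distorted partners at the transition state at B3LYP-D3(BJ)/def2-SVP in the gas phase. The 26.3 kcal/mol of electronic energy to distort partner A, the 6.8 kcal/mol of electronic energy to distort partner B and the electronic interaction energy of -15.9 kcal/mol between them add up to the barrier of 17.2 kcal/mol in electronic energy above the separated molecules at B3LYP-D3(BJ)/def2-SVP in the gas phase. The whole step carries a -27.6 kcal/mol reaction energy at ωB97M-V/def2-TZVP//B3LYP-D3(BJ)/def2-SVP in the gas phase, in enthalpy, between the separate, relaxed molecules of the two sides. The final figure for the climb is a 24.4 kcal/mol barrier at ωB97M-V/def2-TZVP//B3LYP-D3(BJ)/def2-SVP in the gas phase, in enthalpy, above the separated molecules. The blind forecast of 27.0 kcal/mol for the barrier in enthalpy above the separated molecules at ωB97M-V/def2-TZVP//B3LYP-D3(BJ)/def2-SVP in the gas phase came out 2.6 kcal/mol too high.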